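`C[N:1]=[N+:2]=[N-:8].CCC(=O)/[CH:7]=[CH:5]\C>>CCC(=O)[C@H:7]1[N:1](C)[N:2]=[N:8][C@H:5]1C`

`C=C[N:1]=[N+:2]=[N-:8].CCC(=O)/[CH:7]=[CH:5]\C>>C=C[N:1]1[N:2]=[N:8][C@H:5](C)[C@@H:7]1C(=O)CC`

Taken from left to right as drawn, the one reaction is a 1,3-dipolar cycloaddition of an azide to an alkene and so is the other.

The methyl member and the vinyl member have the same alkene on the left-hand side, an open-chain ketone whose carbonyl carbon is attached to C7 of the C7-C5 double bond, with a methyl group on C5. Beside it stands an organic azide, a chain of three nitrogen atoms, N1, N2 and N8, drawn with a positive formal charge on N2 and a negative one on N8. The right-hand side of each reaction holds one molecule, with a ring of five atoms: N1, N2, N8, C5 and C7. Two bonds are new there: N1-C7 forms, and N8-C5 forms. N1-N2 drops to a single bond, C7-C5 drops to a single bond, and both formal charges are gone. C5 and C7 are stereocentres on the right-hand side. The one group that is changed stands on N1, an atom whose bonds change: the methyl member has a methyl group there, the vinyl member a vinyl group. On the left-hand side this group is bonded to the azide end N1, and on the right-hand side to the same atom as a member of the ring, next to C7 and N2.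

Two reaction energies within 1.0 kcal/mol of each other are too close to call; otherwise the more negative one is named as the lower; right-hand side less left-hand side, taken between the separate, relaxed molecules of the two sides: that is either member's reaction energy; the four reaction energies are electronic energies, computed for the gas phase; at neither level is a structure relaxed again: reactants and products stand as optimised at B3LYP-D3(BJ)/def2-SVP. At M06-2X/def2-TZVP the methyl member shows a reaction energy of -27.2 kcal/mol, the vinyl member one of -30.7 kcal/mol; the difference comes to 3.5 kcal/mol, and the lower value belongs to the vinyl member. The methyl member's reaction energy at ωB97M-V/def2-TZVP amounts to -30.3 kcal/mol, the vinyl member's to -33.4 kcal/mol: a difference of 3.1 kcal/mol, and the vinyl member lies lower. The difference, the vinyl member's reaction energy less the methyl member's, is what a formal exchange would cost or give: the vinyl member's reaction forwards together with the methyl member's backwards. On going from M06-2X/def2-TZVP to ωB97M-V/def2-TZVP the reaction energy of the methyl member shifts by -3.1 kcal/mol, the one of the vinyl member by -2.7 kcal/mol; with its sign, the difference is -3.5 kcal/mol before and -3.1 kcal/mol after the change, 0.4 kcal/mol apart. The count for this class covers 490 pairs built from 505 reactions: 0.2 kcal/mol is the median size of a difference's change, 3.4 kcal/mol that of a reaction energy's shift; in eight pairs out of ten the change is 0.4 kcal/mol or less; for the 333 pairs that can be ranked at M06-2X/def2-TZVP, the ranking at ωB97M-V/def2-TZVP is the same in 317, reversed in none and too close to call in 16; this pair was itself counted. On a further pair from this class, take the difference as it stands at M06-2X/def2-TZVP and use that value at ωB97M-V/def2-TZVP: eight pairs out of ten stay within 0.4 kcal/mol; the ranking is kept in 317 of 333 ranked pairs; one reaction energy alone shifts by 3.4 kcal/mol in the median, at least double the 0.2 kcal/mol of a difference; the 0.4 kcal/mol reflects how the differences scatter, not how accurate either level is. In this pair the difference changes by 0.4 kcal/mol, within the rule's 0.4 kcal/mol; at M06-2X/def2-TZVP as at ωB97M-V/def2-TZVP, the lower reaction energy belongs to the vinyl member.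

How often such an estimate holds was counted on some computed cases of the class; for further cases it may hold less often.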